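`C[C:5](=[O:3])/[C:6](c1ccoc1)=[C:9](/C)[CH3:4]`

What barrier and what reaction energy does the step below have at each of six levels of theory?

The reacting atoms form a chain from O3 to C4. C5 carries a methyl group and the carbonyl oxygen O3. Its neighbour C6 carries a furan ring and a double bond to C9, and C9 carries two methyl groups. One of these methyl groups has the carbon C4, and C4 holds the hydrogen H4. The reaction as drawn is `C[C:5](=[O:3])/[C:6](c1ccoc1)=[C:9](/C)[CH3:4]>>C/[C:5]([OH:3])=[C:6](\c1ccoc1)[C:9](C)=[CH2:4]`. Reading the two sides against each other, H4-O3 forms and H4-C4 breaks; C4-C9 rises to a double bond, C6-C5 rises to a double bond, C9-C6 drops to a single bond and C5-O3 drops to a single bond.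

The step drawn here, read from left to right, is a [1,5] sigmatropic shift of hydrogen from a methyl group, cis to the carbonyl group, to the oxygen of an enone or enal, giving a dienol.

The saddle point and the minima on both sides were optimised at B3LYP-D3(BJ)/def2-SVP in the gas phase, and every other level here is a single point on those geometries. Two questions stay open. How high is the barrier at each level, and what reaction energy goes with it? How far does each level stand from the level of the geometries?

Energies are given in electronic energy at B3LYP-D3(BJ)/def2-SVP in the gas phase and a barrier is counted from the reactant at its lowest located minimum, unless something else is named. For the step as drawn, the calculation gives a barrier of 26.8 kcal/mol at B3LYP-D3(BJ)/def2-SVP in the gas phase, in electronic energy, above the reactant at its lowest located minimum. Its end points carry a reaction energy of 10.2 kcal/mol at B3LYP-D3(BJ)/def2-SVP in the gas phase, in electronic energy, between the reactant and the product, each at its lowest located minimum.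

Take first B3LYP/def2-SVP, which differs from the reference in the dispersion term alone. On those geometries the computed step has a barrier of 27.0 kcal/mol at B3LYP/def2-SVP//B3LYP-D3(BJ)/def2-SVP in the gas phase, in electronic energy, above the reactant at its lowest located minimum. For the end points it has a reaction energy of 10.4 kcal/mol at B3LYP/def2-SVP//B3LYP-D3(BJ)/def2-SVP in the gas phase, in electronic energy, between the reactant and the product, each at its lowest located minimum. With B3LYP-D3(BJ)/def2-SVP as the reference, B3LYP/def2-SVP//B3LYP-D3(BJ)/def2-SVP moves the barrier, counted from the reactant at its lowest located minimum, by no more than 0.2 kcal/mol, in electronic energy in the gas phase: the two values count as about the same.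

Then comes a change of basis set with the functional kept, at B3LYP-D3(BJ)/6-31G(d). On the same geometries the step shows a barrier of 30.5 kcal/mol at B3LYP-D3(BJ)/6-31G(d)//B3LYP-D3(BJ)/def2-SVP in the gas phase, in electronic energy, above the reactant at its lowest located minimum. The end points now carry a reaction energy of 13.9 kcal/mol at B3LYP-D3(BJ)/6-31G(d)//B3LYP-D3(BJ)/def2-SVP in the gas phase, in electronic energy, between the reactant and the product, each at its lowest located minimum. With B3LYP-D3(BJ)/def2-SVP as the reference, B3LYP-D3(BJ)/6-31G(d)//B3LYP-D3(BJ)/def2-SVP gives a barrier, counted from the reactant at its lowest located minimum, that is 3.7 kcal/mol higher, in electronic energy in the gas phase.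

Two further levels share one basis set and differ in their functionals. The first of them has a barrier of 29.7 kcal/mol at M06-2X/6-311+G(d,p)//B3LYP-D3(BJ)/def2-SVP in the gas phase, in electronic energy, above the reactant at its lowest located minimum. Its end points stand at a reaction energy of 7.9 kcal/mol at M06-2X/6-311+G(d,p)//B3LYP-D3(BJ)/def2-SVP in the gas phase, in electronic energy, between the reactant and the product, each at its lowest located minimum. With B3LYP-D3(BJ)/def2-SVP as the reference, M06-2X/6-311+G(d,p)//B3LYP-D3(BJ)/def2-SVP gives a barrier, counted from the reactant at its lowest located minimum, that is 2.9 kcal/mol higher, in electronic energy in the gas phase. The second of them has a barrier of 30.1 kcal/mol at ωB97X-D/6-311+G(d,p)//B3LYP-D3(BJ)/def2-SVP in the gas phase, in electronic energy, above the reactant at its lowest located minimum. For its end points there is a reaction energy of 10.1 kcal/mol at ωB97X-D/6-311+G(d,p)//B3LYP-D3(BJ)/def2-SVP in the gas phase, in electronic energy, between the reactant and the product, each at its lowest located minimum. With B3LYP-D3(BJ)/def2-SVP as the reference, ωB97X-D/6-311+G(d,p)//B3LYP-D3(BJ)/def2-SVP gives a barrier, counted from the reactant at its lowest located minimum, that is 3.3 kcal/mol higher, in electronic energy in the gas phase.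

The series closes with ωB97M-V/def2-TZVP, a functional and a basis set met nowhere else in this answer. On those geometries the step has a barrier of 29.8 kcal/mol at ωB97M-V/def2-TZVP//B3LYP-D3(BJ)/def2-SVP in the gas phase, in electronic energy, above the reactant at its lowest located minimum. The end points carry a reaction energy of 9.3 kcal/mol at ωB97M-V/def2-TZVP//B3LYP-D3(BJ)/def2-SVP in the gas phase, in electronic energy, between the reactant and the product, each at its lowest located minimum. With B3LYP-D3(BJ)/def2-SVP as the reference, ωB97M-V/def2-TZVP//B3LYP-D3(BJ)/def2-SVP gives a barrier, counted from the reactant at its lowest located minimum, that is 3.0 kcal/mol higher, in electronic energy in the gas phase.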